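The forecaster's first thought, looking at `[H]/N=[CH:5]/[CH2:7][C:6](C)(C)[CH:9]=O`, would be a four-centre fragmentation. Let us put the drawing on the board and read it ourselves. C5 is the imine carbon and it is bonded to the methylene C7. C7 is bonded to C6, which carries two methyl groups and the formyl carbon C9. On the product side we have `C[C:6](C)=[CH2:7]` and `[H]/N=[CH:5]/[CH:9]=O`. Between the two drawings C7-C5 breaks, C6-C9 breaks, C9-C5 forms, and C6-C7 rises to a double bond. The four reacting atoms make a ring of four at the saddle point.

Now the reasoning behind the guesses. The forecaster reasoned that a four-membered cyclic arrangement with two bonds breaking at once is an orbitally disfavoured pattern, so it expected a high barrier. It thought that the methyl groups on C6 should stabilise the developing alkene. It reasoned that the imine and the carbonyl could spread out some charge or radical character, and that the conjugated product should keep the barrier from being extreme. For the geometry, the forecaster expected both breaking bonds to be stretched beyond a normal single bond. It guessed that C6-C9 would be the longer of the two, because the tertiary C6 should release its partner more readily. The forecaster judged that bond making and bond breaking would be roughly balanced and that the overall energy change would be small, so the transition state should be central.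

We turn to the geometry that the calculation gives. The saddle point shows C9-C5 at 1.80 Å and C6-C9 at 1.74 Å and C7-C5 at 2.11 Å at the transition state. For the two breaking bonds, C6-C9 at the transition state, 1.74 Å, is shorter than C7-C5, 2.11 Å.

A word on what we count next: the charges are IAO charges and the bond orders are of Wiberg's kind, in the IAO basis, at B3LYP-D3(BJ)/def2-SVP on the data set's geometries. The calculation gives a bond order of 0.62 for C6-C9 at the transition state and a bond order of 0.31 for C7-C5. The new bond shows a bond order of 0.57 for C9-C5, and the alkene bond shows a bond order of 1.17 for C6-C7. On how far each breaking bond has come: C6-C9 has made 35% of its change in bond order, and C7-C5 has made 69% of its change in bond order. For the new bond, C9-C5 has made 57% of its change in bond order. Over the ring, on average the three forming and breaking bonds stand at 54% of their change in bond order.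

Now we need energies, and a convention for them: the level is B3LYP-D3/TZVP in the gas phase and the energies are given in electronic energy, unless something else is named; a barrier is counted from the reactant as the data set optimised it on its own. The energies are the RGD1 data set's own, at B3LYP-D3/TZVP; the set assigned the saddle point to this reaction with a trained classifier and reports no path followed from it at a DFT level; bond orders and charges are ours, at B3LYP-D3(BJ)/def2-SVP on the data set's geometries. For the climb the calculation gives a barrier of 81.5 kcal/mol in electronic energy at B3LYP-D3/TZVP in the gas phase (above the reactant as the data set optimised it on its own). Between the two sides it gives a reaction energy of 22.7 kcal/mol in electronic energy at B3LYP-D3/TZVP in the gas phase (between the molecules of the two sides, each as the data set optimised it on its own). At this level, the calculation puts the separate products further uphill than the guess of a small energy change suggested. For the way back it gives a reverse barrier of 58.8 kcal/mol in electronic energy at B3LYP-D3/TZVP in the gas phase (above the separate products, each as the data set optimised it on its own).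

We go through the guesses one at a time. On the height: the blind forecast of 55.0 kcal/mol for the barrier in electronic energy at B3LYP-D3/TZVP in the gas phase (above the reactant as the data set optimised it on its own) came out 26.5 kcal/mol too low. On the bond from the quaternary carbon to the formyl carbon: the blind forecast of 2.20 Å for C6-C9 at the transition state came out 0.46 Å too long. On the bond from the methylene to the imine carbon: the forecast of 2.10 Å for C7-C5 came out 0.01 Å too short, which counts as a hit. On where the saddle point stands between the two sides: the blind forecast that the transition state would be central holds: this is a central transition state.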